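Start with what is drawn on the board. The first molecule is `C[N+:4](=[CH2:6])[N-:3]C(=O)C(F)(F)F`, and the second is `COC(OC)[C:8]#[CH:1]`. Walk along the first one from end to end. N3 carries the formal negative charge and bears the trifluoroacetyl group. Its neighbour N4 carries the formal positive charge and a methyl group, and it is doubly bonded to C6, a methylene end. In the second molecule, C8 and C1 are joined by a triple bond. C8 bears the dimethoxymethyl group, and C1 bears a hydrogen.

What can these two molecules do? Two new bonds must join them, and you can pair their ends in two ways. The first way is the substituted carbon at carbon path, `C[N+:4](=[CH2:6])[N-:3]C(=O)C(F)(F)F.COC(OC)[C:8]#[CH:1]>>COC(OC)[C:8]1=[CH:1][N:3](C(=O)C(F)(F)F)[N:4](C)[CH2:6]1`, where C6-C8 forms and N3-C1 forms, giving `COC(OC)C1=CN(C(=O)C(F)(F)F)N(C)C1`. The second way is the substituted carbon at nitrogen path, `C[N+:4](=[CH2:6])[N-:3]C(=O)C(F)(F)F.COC(OC)[C:8]#[CH:1]>>COC(OC)[C:8]1=[CH:1][CH2:6][N:4](C)[N:3]1C(=O)C(F)(F)F`, where C6-C1 forms and N3-C8 forms, giving `COC(OC)[C:8]1=[CH:1][CH2:6][N:4](C)[N:3]1C(=O)C(F)(F)F`. Each product is a five-membered ring. C6-N4 drops to a single bond on both paths, and C8-C1, drawn as a triple bond at the start, is a double bond in both products.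

What would you expect from the drawings alone? The forecaster reasoned that the trifluoroacetyl group would pull charge away from N3. It reasoned that the first molecule would then act through its empty orbital, concentrated on C6. The forecaster thought that the dimethoxymethyl group would be a weak, saturated substituent, and that the filled orbital of the triple bond would have its larger lobe on C1. The forecaster argued that pairing C1 with C6 would bring the large lobes together, with N3 closing onto C8 in a long bond. It judged that the other pairing would be electronically unfavourable in its carbon-carbon bond. The forecaster expected that the substituted carbon at nitrogen path would have the lower barrier.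

A word on the energies: unless something else is named, barriers are counted from the separated molecules and given in electronic energy, in the gas phase, at ωB97M-V/def2-TZVP//B3LYP-D3(BJ)/def2-SVP. On the barriers, the blind forecast that the substituted carbon at nitrogen path would have the lower barrier does not hold: the barrier in electronic energy above the separated molecules at ωB97M-V/def2-TZVP//B3LYP-D3(BJ)/def2-SVP in the gas phase on the substituted carbon at carbon path, 9.3 kcal/mol, and that on the substituted carbon at nitrogen path, 10.1 kcal/mol, are about the same.

How do the new bonds stand at each saddle point? First, a convention for you: the charges are IAO charges and the bond orders are of Wiberg's kind, in the IAO basis, at B3LYP-D3(BJ)/def2-SVP. The optimised structure of the first path has C6-C8 at 2.21 Å and N3-C1 at 2.30 Å at the transition state of the substituted carbon at carbon path. Across the fork, you find C6-C1 at 2.07 Å and N3-C8 at 2.50 Å at the transition state of the substituted carbon at nitrogen path. At the transition state of the substituted carbon at nitrogen path, C6-C1 is further along than N3-C8. The transition state is early in both paths.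

Can you name one path from these barriers? The barrier in electronic energy above the separated molecules at ωB97M-V/def2-TZVP//B3LYP-D3(BJ)/def2-SVP in the gas phase of the substituted carbon at nitrogen path and that of the substituted carbon at carbon path lie 0.8 kcal/mol apart, which counts as about the same. The substituted carbon at carbon path and the substituted carbon at nitrogen path lie too close to name a winner.

What do the saddle points look like atom by atom? Take the methylene end: the charge on C6 at the transition state of the substituted carbon at nitrogen path, -0.15 e, is more negative than that at the transition state of the substituted carbon at carbon path, -0.12 e. Now N3: the charge on N3 at the transition state of the substituted carbon at carbon path, -0.31 e, and that at the transition state of the substituted carbon at nitrogen path, -0.32 e, are about the same. Then come the two carbons of the former triple bond. You find -0.14 e on C1 at the transition state of the substituted carbon at carbon path and -0.11 e on C8. Across the fork, the calculation has -0.23 e on C1 at the transition state of the substituted carbon at nitrogen path and -0.01 e on C8.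

And the two products? The reaction energy in electronic energy between the separate, relaxed molecules of the two sides at ωB97M-V/def2-TZVP//B3LYP-D3(BJ)/def2-SVP in the gas phase on the substituted carbon at carbon path, -61.6 kcal/mol, and that on the substituted carbon at nitrogen path, -61.6 kcal/mol, are about the same. One last comparison of the barriers: the barrier in electronic energy above the separated molecules at B3LYP-D3(BJ)/def2-SVP in the gas phase on the substituted carbon at carbon path, 3.0 kcal/mol, and that on the substituted carbon at nitrogen path, 3.6 kcal/mol, are about the same.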